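Three bonds are at stake in `C[CH2:6][C@H:1](C#N)[O:2][C:3](C)=[O:5]>>C/[CH:6]=[CH:1]\C#N.C[C:3](=[O:2])[OH:5]`: H6-O5 has to form, and H6-C6 and C1-O2 have to break. As drawn, from left to right, this step is an ester pyrolysis (syn elimination of an acid from a carboxylic or carbonic ester).

Start with what the drawing tells you. In the ester `C[CH2:6][C@H:1](C#N)[O:2][C:3](C)=[O:5]`, C1 carries the cyano group and O2, and the neighbouring carbon C6 carries H6 and a methyl group. C3 holds both O2 and the carbonyl oxygen O5. H6 travels from C6 to O5. C6-C1 rises to a double bond, O2-C3 rises to a double bond, and C3-O5 drops to a single bond. The carbon chain leaves as the alkene `C/C=C\C#N`, which keeps the cyano group, and the ester part leaves as acetic acid, `CC(=O)O`.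

The saddle point and the minima on both sides were optimised at B3LYP-D3(BJ)/def2-SVP, and every other level here is a single point on those structures. At the saddle point the reacting atoms form a ring of six atoms. What I want from a result like this is a plain figure for the climb. How high is it at each level, and how far apart do the figures lie? What does each level give for the energy balance of the whole step?

Here the level is B3LYP-D3(BJ)/def2-SVP in the gas phase, energies are told in electronic energy and a barrier is measured from the reactant at its lowest located minimum, save where something else is named. On the optimised structures the step faces a barrier that comes to 47.5 kcal/mol above the reactant at its lowest located minimum, in electronic energy at B3LYP-D3(BJ)/def2-SVP in the gas phase. A first single point gives a barrier that comes to 50.6 kcal/mol above the reactant at its lowest located minimum, in electronic energy at B3LYP/6-31G(d)//B3LYP-D3(BJ)/def2-SVP in the gas phase. The second single point gives a barrier that comes to 59.2 kcal/mol above the reactant at its lowest located minimum, in electronic energy at M06-2X/6-31G(d)//B3LYP-D3(BJ)/def2-SVP in the gas phase.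

Now the balance between the ester on one side and the alkene with the acid on the other. The optimised structures give a reaction energy of 12.3 kcal/mol between the separate, relaxed molecules of the two sides, in electronic energy at B3LYP-D3(BJ)/def2-SVP in the gas phase. The first single point returns a reaction energy of 11.0 kcal/mol between the separate, relaxed molecules of the two sides, in electronic energy at B3LYP/6-31G(d)//B3LYP-D3(BJ)/def2-SVP in the gas phase. The second single point returns a reaction energy of 18.0 kcal/mol between the separate, relaxed molecules of the two sides, in electronic energy at M06-2X/6-31G(d)//B3LYP-D3(BJ)/def2-SVP in the gas phase.

Back to the climb, and to the gaps between the figures, taken in the same order. Set against B3LYP-D3(BJ)/def2-SVP, B3LYP/6-31G(d)//B3LYP-D3(BJ)/def2-SVP raises the barrier, counted from the reactant at its lowest located minimum, by 3.1 kcal/mol; both barriers are in electronic energy in the gas phase. Next, set against B3LYP-D3(BJ)/def2-SVP, M06-2X/6-31G(d)//B3LYP-D3(BJ)/def2-SVP raises the barrier, counted from the reactant at its lowest located minimum, by 11.7 kcal/mol; both barriers are in electronic energy in the gas phase. Outside that comparison, ωB97M-V/def2-TZVP, which benchmarks usually find more accurate, gives this step a barrier of 53.9 kcal/mol and a reaction energy of +11.0 kcal/mol on the same geometries.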